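Read what sits at the reacting atoms in the drawing: `C[N+:6](=[CH2:8])[N-:3]C(=O)C(F)(F)F.COC(=O)OC[C:5]#[CH:9]>>COC(=O)OC[C:5]1=[CH:9][N:3](C(=O)C(F)(F)F)[N:6](C)[CH2:8]1`. The step drawn here, read from left to right, is a 1,3-dipolar cycloaddition of an azomethine imine to an alkyne.

Start with the left-hand molecule, `C[N+:6](=[CH2:8])[N-:3]C(=O)C(F)(F)F`. What is on its nitrogens? N6 carries a methyl group and the formal positive charge, and it is double-bonded to C8, a methylene end with two hydrogens. N3 carries the formal negative charge and a trifluoroacetyl group, attached through the carbonyl carbon. The partner, `COC(=O)OC[C:5]#[CH:9]`, is a terminal alkyne: C9 bears one hydrogen, and C5 bears a methylene group whose oxygen belongs to a methyl carbonate. What stands on the right-hand side? You find one neutral molecule, `COC(=O)OC[C:5]1=[CH:9][N:3](C(=O)C(F)(F)F)[N:6](C)[CH2:8]1`, and it holds a five-membered ring. Which atoms make up that ring? They are C5, C9, N3, N6 and C8, with the carbonate arm on C5 and the trifluoroacetyl group on N3. Which bonds are new? C8-C5 forms, joining the methylene end of the azomethine imine to the substituted alkyne carbon, and N3-C9 forms, joining the acylated nitrogen to the terminal alkyne carbon. And which are gone? No pair of atoms loses its bond altogether. C8-N6 drops to a single bond, and C5-C9 drops to a double bond.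

The class is one in which two molecules become one; each reaction energy is the difference between the separate, relaxed molecules of the two sides: what the product side has, less what the reactant side has; geometries, harmonic frequencies and energies are all computed at B3LYP-D3(BJ)/def2-SVP in the gas phase. For this step the calculation gives a reaction energy of -64.3 kcal/mol in electronic energy and of -60.0 kcal/mol with zero-point energy: its correction is +4.3 kcal/mol. The correction is a change in zero-point energy, the energy that every vibration keeps even at absolute zero: where two molecules join, part of their translation and rotation turns into new vibrations, which add to the product side's zero-point energy. Leaving the class aside and counting all 22,029 computed steps in which two molecules become one, none larger than 28 non-hydrogen atoms, the corrections centre on a median of +4.5 kcal/mol, with four in five between +3.4 kcal/mol and +5.6 kcal/mol; a step of an unknown class can go by this: add 4.5 kcal/mol to its electronic reaction energy, give or take 1.1 kcal/mol. That margin comes from the classes counted, most of them cycloadditions, and holds less often outside them. Among 137 counted steps of this class the median correction is +4.4 kcal/mol; +4.0 kcal/mol to +4.7 kcal/mol holds four in five; this step's own correction lies inside that range. To estimate the reaction energy with zero-point energy of a further step of this class, add 4.4 kcal/mol to its electronic reaction energy and allow 0.4 kcal/mol, as far as that range reaches from the median; neither margin says how accurate a reaction energy is at this level: each measures the spread of the correction. For this step the count of molecules alone leads to -59.8 kcal/mol, the calculation to -60.0 kcal/mol: a gap of 0.2 kcal/mol, inside the count's margin of 1.1 kcal/mol. The class's rule, worked likewise: -64.3 kcal/mol plus 4.4 kcal/mol gives -59.9 kcal/mol, 0.1 kcal/mol from the computed -60.0 kcal/mol, inside the class's margin of 0.4 kcal/mol; the nearer estimate is the class's. On the same geometries the more reliable ωB97M-V/def2-TZVP gives this step an electronic reaction energy of -61.2 kcal/mol.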